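`CC/[N:1]=[CH:8]/[O:9][c:2]1ccccc1`

Note to self, the bonds to track: C2-N1 has to be made and C2-O9 has to be broken, in `CC/[N:1]=[CH:8]/[O:9][c:2]1ccccc1>>CC[N:1]([CH:8]=[O:9])[c:2]1ccccc1`. The step drawn here, read from left to right, is a Chapman rearrangement.

The left side is one neutral molecule, an imidate. N1 carries an ethyl group and is double-bonded to C8. C8 has one hydrogen, and its third partner is O9, joined by a single bond. O9 is singly bonded in turn to C2, one carbon of a six-membered phenyl ring whose only substituent is that oxygen. C2 therefore has two ring neighbours, and both of these carry hydrogen. The right side is also one neutral molecule, a formamide and an isomer of the left side. N1 has three partners here: the ethyl group, C8 and C2. C8 keeps its hydrogen and is double-bonded to O9, and O9 is a carbonyl oxygen with C8 as its single partner. C2 passes from O9 to N1. O9-C8 rises to a double bond. C8-N1 drops to a single bond. Counting partners, N1 goes from two to three and O9 from two to one.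

Only the level of the energy changes: the geometries are those of B3LYP-D3(BJ)/def2-SVP; by reaction energy is meant the difference between the reactant and the product, each at its lowest located minimum; electronic energies in the gas phase are used throughout. At M06-2X/def2-TZVP this step's reaction energy is -20.1 kcal/mol; at ωB97M-V/def2-TZVP it is -20.7 kcal/mol: a shift of -0.6 kcal/mol. Over 151 counted steps of this class, the median shift is -1.2 kcal/mol and eight of ten fall between -1.7 kcal/mol and -0.7 kcal/mol; among those counted, this step lies over that span. On a further step of the class, the reaction energy at ωB97M-V/def2-TZVP is estimated as the one at M06-2X/def2-TZVP less 1.2 kcal/mol, allowing 0.5 kcal/mol, as far as that span reaches from the median; it is the shift's spread that the margin measures: how near either level comes to the true value is another matter. For this step the rule yields -20.1 kcal/mol less 1.2 kcal/mol, that is -21.3 kcal/mol, against -20.7 kcal/mol at ωB97M-V/def2-TZVP, 0.6 kcal/mol away, outside the margin.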